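How high is the barrier when one ring of this molecule changes its shape? The case under discussion is this one: `C1CCC([C:4]2(C(N(C)C(=N2)N)=O)[CH:2]2[CH2:5][CH2:1][CH2:6][CH2:3][CH2:7]2)CC1`. At its centre sits a five-membered ring with two nitrogens. One nitrogen bears a methyl group and is bonded to a carbonyl carbon, the carbon between the nitrogens bears an amino group, and the other nitrogen is doubly bonded to that same carbon. C4, the remaining ring atom, lies between the carbonyl carbon and the second nitrogen and holds two cyclohexyl groups, of which only one carries labels. Geometries and energies stem from the neural network potential OrbMol v2. The labelled ring runs C2-C7-C3-C6-C1-C5, and a bond from C5 to C2 completes it. C2 is its sole link to the rest of the molecule, through the bond C2-C4. The neighbours of C2 on that side are therefore the other cyclohexyl group, the carbonyl carbon and the ring nitrogen, all attached at C4. No bond forms or breaks: this is a cyclohexane ring moving out of its chair. The motion turns about the six ring bonds together, while C4 and the five-membered ring serve as its anchor. The drawing leaves four matters open. Where does C4 stand on the ring at the start? What form does the ring reach? How far does its pucker go along the path? What does each stage cost? C4 on C2 is equatorial in the starting chair. The two minima are a chair and a twist-boat. The total pucker of the ring is 0.58 Å in the chair, 0.59 Å in the transition structure and 0.79 Å in the twist-boat. The scale is gas-phase electronic energy, from the starting form, unless said otherwise. The path demands a climb of 11.1 kcal/mol in electronic energy to the saddle point and carries 11.1 kcal/mol as the free energy of activation at 298 K (low modes treated after Grimme). The barrier belongs to a single initial conformer. The end lies 5.3 kcal/mol above the start in electronic energy. The free energy of the step at 298 K comes to 5.2 kcal/mol. The potential stands in for ωB97M-V/def2-TZVPD. The twist-boat then faces a barrier of 5.8 kcal/mol in electronic energy for the way back. Other ways out of this chair, and the other chair, were not computed.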